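`CC/[N:9]=[O+:5]/[CH2-:6].O[CH2:4]O>>CC[NH:9][O:5][CH2:6][CH:4](O)O` Of the nitrogen, the oxygen and the terminal methylene carbon of the three-atom chain, which atom's charge changes most on the way to the transition state? As drawn, `CC/[N:9]=[O+:5]/[CH2-:6]` bears an ethyl group on a nitrogen that is doubly bonded to a positively charged oxygen, which holds a negatively charged methylene end, and `O[CH2:4]O` is a methylene carbon with two hydroxyl groups. C4-C6 forms, N9-H4 forms and C4-H4 breaks, giving `CC[NH:9][O:5][CH2:6][CH:4](O)O`. For these two molecules, the reactant end of the path is one complex in which the two partners lie side by side. In e, and in the order reactant end of the path, transition state, product end, the named atoms bear these IAO charges, at B3LYP-D3(BJ)/def2-SVP: C6 -0.17, -0.10, -0.06; C4 0.16, 0.10, 0.27; H4 0.13, 0.17, 0.22; N9 -0.24, -0.22, -0.22; O5 -0.01, -0.12, -0.30. O5 is the central atom of the chain, drawn with a positive formal charge between N9 and C6, and among the named atoms O5 has become more negative by 0.11 e on the way to the transition state, more than any other. O5 is bonded to C6 and sits next to the C4-C6 bond, whereas C4-H4 lies in the other molecule. Between the ethyl-bearing chain and the diol, neither partner's net charge reaches 0.05 e at the transition state. Again reactant end, transition state, product end of the path: the Wiberg orders (IAO basis, at B3LYP-D3(BJ)/def2-SVP) of the bonds that change: C4-C6 0.00, 0.30, 0.96; N9-H4 0.01, 0.47, 0.91; C4-H4 0.92, 0.43, 0.00; C6-O5 1.35, 1.28, 0.98. Besides these, N9-O5 drops from a double to a single bond in the drawing. H4 is a hydrogen of the carbon that bears the two hydroxyl groups, C4 is that carbon itself, and C6 is the methylene end of the chain; the calculation finds that at the transition state C4-H4, which breaks, has gone through 53% of its change in bond order, the most among the bonds that form or break, and C4-C6, which forms, through 31%, the least. A synchronicity of 1 would mean that the bonds that form or break (C4-C6, N9-H4 and C4-H4) have all gone through the same share of their change in bond order at the transition state; it is 0.85, and the bonds that only change their order are not counted in it. For the passage of H4 to the nitrogen and the joining of the two carbons in the same step, the computed path has a barrier of 22.8 kcal/mol in electronic energy above the separated molecules at ωB97M-V/def2-TZVP//B3LYP-D3(BJ)/def2-SVP in the gas phase.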